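Bonds to make and break in `COC[C:7](COC)=[O+:8][BH3-:1]>>COC[CH:7](COC)[O:8][BH2:1]`: H1-C7 forms, B1-H1 breaks. The step drawn here, read from left to right, is a hydride shift from boron to carbon in the Lewis adduct of a borane and a carbonyl compound.

The left side is one molecule, `[BH3-][O+]=C(COC)COC`, and the right side is one molecule too, `BOC(COC)COC`. No second partner enters or leaves, and neither drawing has a ring.

Boron in the reactant: B1 carries three hydrogens, H1 and two others, and its fourth neighbour is O8. The drawing puts a formal minus charge on B1 and a formal plus charge on O8. O8 has two neighbours, B1 and C7, and the link to C7 is drawn as a double bond. C7 is the carbonyl carbon of a ketone. Its two other neighbours are methylene carbons, and each of those carries an ether oxygen with a methyl group on it, which gives C7 two identical methoxymethyl arms. Their bonds are drawn the same on both sides of the reaction.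

B1 and C7 are both bonded to O8, and H1 changes partner between them. C7-O8 drops to a single bond. B1-O8 is drawn as a single bond on both sides.

New in the product is the bond from C7 to H1: C7 now bears the former H1, O8 and the two arms, all through single bonds. B1 now bears two hydrogens and O8, and O8 links C7 and B1 as a neutral oxygen, with both formal charges gone.

Electronic energies in the gas phase, barriers from the reactant at its lowest located minimum; both levels on geometries from B3LYP-D3(BJ)/def2-SVP. The barrier of this step: 18.6 kcal/mol at B3LYP/def2-SVP; 17.0 kcal/mol at B3LYP-D3(BJ)/def2-SVP; the move, -1.6 kcal/mol. Over 120 steps of the class, computed alike, that change has a median of -1.0 kcal/mol; its middle eight tenths run from -1.9 kcal/mol to -0.5 kcal/mol: this step lies inside that span. The barrier at B3LYP/def2-SVP with the class's median added came within 0.9 kcal/mol of the barrier at B3LYP-D3(BJ)/def2-SVP in eight of ten or more of these steps: allow for as much on a next step of the class. This step's own sum, 17.6 kcal/mol, misses its barrier at B3LYP-D3(BJ)/def2-SVP by 0.6 kcal/mol: within the allowance; without the median added the miss is 1.6 kcal/mol; this step is itself among the 120 steps counted.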